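`C[C:3]#[N+:1][N-:4][C:9](c1ccncc1)=[O:7]`

A methyl group sits on C3 and a pyridine ring on C9 in the step drawn as `C[C:3]#[N+:1][N-:4][C:9](c1ccncc1)=[O:7]>>C[c:3]1[n:1][n:4][c:9](-c2ccncc2)[o:7]1`. The step drawn here, read from left to right, is a ring closure of an N-acyl nitrile imine to a 1,3,4-oxadiazole. On the left stands `C[C:3]#[N+:1][N-:4][C:9](=[O:7])c1ccncc1`, an open chain. C3 carries the methyl group and is joined by a triple bond to N1, which bears a formal positive charge. N1 is bonded to N4, which bears a formal negative charge. N4 is bonded to C9, the carbonyl carbon, which holds O7 by a double bond and carries the pyridine ring through the ring carbon opposite the pyridine nitrogen. Three atoms, N1, N4 and C9, lie between C3 and O7 on this side. On the right stands `C[c:3]1[n:1][n:4][c:9](-c2ccncc2)[o:7]1`, an uncharged molecule with a five-membered ring made up of C3, N1, N4, C9 and O7. The new bond is C3-O7, which joins the nitrile carbon to the carbonyl oxygen. No connection between two atoms is gone. C9-O7 drops to a single bond. N4-C9 gains double-bond character. C3-N1, triple on the left, is a ring bond on the right. The two levels differ in how the energy is computed, not in the structures: the geometries are those of B3LYP-D3(BJ)/def2-SVP; the comparison is of electronic energies in the gas phase; each reaction energy is taken between the reactant and the product, each at its lowest located minimum. From B3LYP-D3(BJ)/def2-SVP to ωB97M-V/def2-TZVP this step's reaction energy goes from -31.4 kcal/mol to -39.6 kcal/mol, a shift of -8.2 kcal/mol. In this class, with 134 steps counted, the median shift is -8.9 kcal/mol and eight of ten fall between -9.7 kcal/mol and -8.1 kcal/mol; this step is among those counted and lies inside that span. For a further step of this class, take 8.9 kcal/mol off the value at B3LYP-D3(BJ)/def2-SVP, and the result estimates that step's reaction energy at ωB97M-V/def2-TZVP, give or take 0.8 kcal/mol (how far that span reaches from its median); it is the shift's spread that the margin measures: how near either level comes to the true value is another matter. Applied to this step, the rule turns -31.4 kcal/mol into -40.3 kcal/mol (less 8.9 kcal/mol); at ωB97M-V/def2-TZVP the calculation gives -39.6 kcal/mol, a gap of 0.7 kcal/mol, inside the margin.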